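`COC(=O)[C:7](S(C)(=O)=O)=[N+:6]=[N-:4].N#CC[C:1]#[CH:5]`

As drawn, the diazo carbon C7 of `COC(=O)[C:7](=[N+:6]=[N-:4])S(C)(=O)=O` carries two groups, an ester group and a methylsulfonyl group, and it is joined to the diazo nitrogens N6 and N4 in a row. The partner `[CH:5]#[C:1]CC#N` is a terminal alkyne: C5 bears a hydrogen, and C1 bears the cyanomethyl group, with the cyano group one methylene away from C1. Joining the ends of the diazo unit, C7 and N4, to the two alkyne carbons closes a five-membered ring, and two orientations are open. The path called substituted carbon at nitrogen is `COC(=O)[C:7](S(C)(=O)=O)=[N+:6]=[N-:4].N#CC[C:1]#[CH:5]>>COC(=O)[C@@:7]1(S(C)(=O)=O)[N:6]=[N:4][C:1](CC#N)=[CH:5]1`, with C7-C5 and N4-C1 as the new bonds. The path called substituted carbon at carbon has C7-C1 and N4-C5 as the new bonds and leads to `COC(=O)[C@@:7]1(S(C)(=O)=O)[N:6]=[N:4][CH:5]=[C:1]1CC#N`. On either path two bonds form, C7-N6 drops to a single bond, and C1-C5 drops from a triple to a double bond. In both products C7 is a ring carbon bearing the ester group and the methylsulfonyl group. The two products differ in where the cyanomethyl carbon stands: next to N4 or next to C7.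

The forecaster reasoned that the dipole would be strongly electron-poor, with its empty orbital concentrated on C7, a placement that is probably mistaken, since in such a diazo compound that orbital lies mainly on the nitrogens. It thought that the filled orbital of the alkyne would have its larger coefficient on C5. On that reasoning, C7 should pair with C5, and N4 should pair with C1. The forecaster argued that C7 with its two groups would meet the bare C5 terminus more readily than C1 with its cyanomethyl arm. The forecaster expected that the substituted carbon at nitrogen path would have the lower barrier, and that a gap of definite size would separate the two paths.

For what follows, the level is ωB97M-V/def2-TZVP//B3LYP-D3(BJ)/def2-SVP in the gas phase and the energies are given in electronic energy, unless something else is named; a barrier is counted from the separated molecules. The blind forecast that the substituted carbon at nitrogen path would have the lower barrier does not hold: the barrier in electronic energy above the separated molecules at ωB97M-V/def2-TZVP//B3LYP-D3(BJ)/def2-SVP in the gas phase on the substituted carbon at carbon path, 17.8 kcal/mol, is lower than that on the substituted carbon at nitrogen path, 20.2 kcal/mol. On the size of the separation, the blind forecast of 3.0 kcal/mol for the gap by which the substituted carbon at nitrogen path would lie below the other, both barriers taken in electronic energy above the separated molecules at ωB97M-V/def2-TZVP//B3LYP-D3(BJ)/def2-SVP in the gas phase, came out 5.4 kcal/mol too large.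

The two saddle points can now be taken in turn. At each, the reacting atoms form a ring of five atoms, and the ester carbonyl group is s-trans to the reacting C7-N6 double bond. Charges are IAO charges and bond orders are Wiberg bond orders in the IAO basis, at B3LYP-D3(BJ)/def2-SVP. One saddle point shows 2.20 Å for C7-C5 and 2.26 Å for N4-C1 at the transition state of the substituted carbon at nitrogen path. Its counterpart shows 2.28 Å for C7-C1 and 2.13 Å for N4-C5 at the transition state of the substituted carbon at carbon path, and N4-C5 and C7-C1 are about equally far along at the transition state of the substituted carbon at carbon path. Placed along the reaction coordinate, the transition state is early in both paths.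

With both structures in view, the verdict on the fork can be stated: the substituted carbon at carbon path is favoured over the substituted carbon at nitrogen path, of the paths computed. In numbers, the barrier in electronic energy above the separated molecules at ωB97M-V/def2-TZVP//B3LYP-D3(BJ)/def2-SVP in the gas phase of the substituted carbon at carbon path lies 2.4 kcal/mol below that of the substituted carbon at nitrogen path.

What sets the two transition states apart? The diazo termini come first: the charge on C7 at the transition state of the substituted carbon at nitrogen path, -0.25 e, is more positive than that at the transition state of the substituted carbon at carbon path, -0.28 e, and the charge on N4 at the transition state of the substituted carbon at nitrogen path, -0.04 e, is more negative than that at the transition state of the substituted carbon at carbon path, -0.01 e. At the alkyne carbons, the calculation has C5 with a charge of -0.22 e at the transition state of the substituted carbon at nitrogen path, along with C1 with a charge of -0.04 e. The corresponding atoms of the other saddle point are C5 with a charge of -0.20 e at the transition state of the substituted carbon at carbon path, along with C1 with a charge of -0.03 e.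

Turning to the two ring products, the reaction energy in electronic energy between the separate, relaxed molecules of the two sides at ωB97M-V/def2-TZVP//B3LYP-D3(BJ)/def2-SVP in the gas phase on the substituted carbon at nitrogen path, -50.5 kcal/mol, and that on the substituted carbon at carbon path, -50.6 kcal/mol, are about the same. A last comparison concerns the method used for the geometries. The barrier in electronic energy above the separated molecules at B3LYP-D3(BJ)/def2-SVP in the gas phase on the substituted carbon at nitrogen path, 14.3 kcal/mol, is higher than that on the substituted carbon at carbon path, 9.6 kcal/mol.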